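Both paths start from the same two molecules, the nitrile oxide `[O-][N+]#CBr` and the unsaturated aldehyde `CC(C)=CC=O`. In the labelled form `Br[C:5]#[N+:8][O-:3]`, C5 carries the bromine and N8 stands between C5 and O3. In `C[C:2](C)=[CH:7]C=O`, the double bond joins C2, which carries two methyl groups, to C7, which carries the formyl group and one hydrogen. The chain of C5, N8 and O3 has to bridge the two ends of that double bond, and a ring of five atoms closes: C5, N8, O3, C2 and C7. C2-C7 drops to a single bond, and C5-N8 drops to a double bond. The bromine stays on C5 throughout.

Where, then, do the paths part? They part on which end of the chain meets which end of the double bond. On the formyl-bearing carbon at carbon path, C5-C7 and O3-C2 form: `Br[C:5]#[N+:8][O-:3].C[C:2](C)=[CH:7]C=O>>C[C:2]1(C)[O:3][N:8]=[C:5](Br)[C@H:7]1C=O`. The product `C[C:2]1(C)[O:3][N:8]=[C:5](Br)[C@H:7]1C=O` has the formyl group on the ring carbon bound to C5, and the two methyl groups on the ring carbon bound to O3. On the formyl-bearing carbon at oxygen path, C5-C2 and O3-C7 form: `Br[C:5]#[N+:8][O-:3].C[C:2](C)=[CH:7]C=O>>C[C:2]1(C)[C:5](Br)=[N:8][O:3][C@H:7]1C=O`. The product `C[C:2]1(C)[C:5](Br)=[N:8][O:3][C@H:7]1C=O` has the formyl group on the ring carbon bound to O3, and the two methyl groups on the ring carbon bound to C5.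

Two questions are open. How far apart do the reacting atoms stand at each transition state, and how high is each barrier? In both calculated structures the reacting atoms form a ring of five atoms, and the carbonyl of the formyl group is s-cis to the reacting double bond.

Take the pairing of C5 with C7 and of O3 with C2. The optimised saddle point has 2.31 Å for C5-C7 and 2.30 Å for O3-C2 at the transition state of the formyl-bearing carbon at carbon path. Distances alone leave open how far each bond has come, and for that the measure is the bond order: the bond orders are of Wiberg's kind, in the IAO basis, at B3LYP-D3(BJ)/def2-SVP. Has one of these two new bonds come further than its partner? At the transition state of the formyl-bearing carbon at carbon path, C5-C7 and O3-C2 are about equally far along.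

The other pairing joins C5 to C2 and O3 to C7. Its saddle point shows 2.21 Å for C5-C2 and 2.40 Å for O3-C7 at the transition state of the formyl-bearing carbon at oxygen path.

How high do these two saddle points stand? Unless something else is named, an energy here is an electronic energy at ωB97M-V/def2-TZVP on geometries from B3LYP-D3(BJ)/def2-SVP in the gas phase, and a barrier is counted from the separated molecules. Both barriers start from the same pair of molecules. From the formyl-bearing carbon at oxygen path to the formyl-bearing carbon at carbon path the barrier in electronic energy above the separated molecules at ωB97M-V/def2-TZVP//B3LYP-D3(BJ)/def2-SVP in the gas phase goes down by 1.7 kcal/mol, from 11.5 kcal/mol to 9.8 kcal/mol. As for the choice between the two, the formyl-bearing carbon at carbon path is favoured over the formyl-bearing carbon at oxygen path, of the paths computed.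

What sets the two transition states apart? Start with the overall progress of the new bonds. The mean share of their change in bond order that the two forming bonds have made at the transition state of the formyl-bearing carbon at oxygen path, 25%, and that at the transition state of the formyl-bearing carbon at carbon path, 24%, are about the same. Is that progress shared evenly between the two bonds of a path? The synchronicity at the transition state of the formyl-bearing carbon at oxygen path, 0.77, is smaller than that at the transition state of the formyl-bearing carbon at carbon path, 0.98. And where along its path does each saddle point stand? The transition state is early in both paths.

Now the products. Both rings hold the same five atoms. In one, O3 is bound to the carbon with the two methyl groups; in the other, to the carbon with the formyl group. How do the two ring closures compare in energy? The reaction energy in electronic energy between the separate, relaxed molecules of the two sides at ωB97M-V/def2-TZVP//B3LYP-D3(BJ)/def2-SVP in the gas phase on the formyl-bearing carbon at oxygen path, -53.5 kcal/mol, is higher than that on the formyl-bearing carbon at carbon path, -55.3 kcal/mol.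

A last question concerns the geometry calculation itself: what barriers does it give? The barrier in electronic energy above the separated molecules at B3LYP-D3(BJ)/def2-SVP in the gas phase on the formyl-bearing carbon at oxygen path, 6.2 kcal/mol, and that on the formyl-bearing carbon at carbon path, 5.5 kcal/mol, are about the same.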